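The drawing comes first: `CO[C:5]1=[C:1](C)[C@H:4]2[C:3](=O)[O:6][C@:11]1(C(F)(F)F)[CH:9]=[CH:2]2>>O=[C:3]=[O:6].CO[c:5]1[c:11](C(F)(F)F)[cH:9][cH:2][cH:4][c:1]1C`. C11 carries the trifluoromethyl group and O6. Its neighbour C5 carries the methoxy group and is double-bonded to C1, which carries a methyl group. C4 carries one hydrogen and the carbonyl carbon C3, and C3 is joined to O6, so this pair bridges C4 and C11. C2 and C9 make up the other bridge, with a double bond between them.

As drawn, from left to right, this step is a retro-Diels-Alder loss of carbon dioxide from the bicyclic adduct of a 2-pyrone and an alkyne.

C4-C3 breaks and C11-O6 breaks, so the bridge leaves as carbon dioxide. The carbons left behind form a benzene ring of six atoms. Two questions follow from the drawing: how high is the saddle point, and how much energy does the step release?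

The forecaster thought that carbon dioxide was an exceptionally stable small molecule. It reasoned that the new ring would gain the stabilization of a benzene ring. The forecaster expected both gains to show in the reaction energy. For the barrier, the forecaster argued that C5 would assist the loss of oxygen from C11. It judged that the trifluoromethyl group would do little against this. It thought that the growing benzene ring would ease the passage as well.

Before any number can answer, the terms need fixing. The level is ωB97M-V/def2-TZVP//B3LYP-D3(BJ)/def2-SVP in the gas phase and the energies are given in electronic energy, unless something else is named; a barrier is counted from the reactant at its lowest located minimum. The climb comes out as a barrier in electronic energy above the reactant at its lowest located minimum at ωB97M-V/def2-TZVP//B3LYP-D3(BJ)/def2-SVP in the gas phase that comes to 20.8 kcal/mol. The blind forecast of 28.0 kcal/mol for the barrier in electronic energy above the reactant at its lowest located minimum at ωB97M-V/def2-TZVP//B3LYP-D3(BJ)/def2-SVP in the gas phase lies 7.2 kcal/mol over the calculated value.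

Is that the number to quote for a molecule that vibrates? Next stands a barrier in electronic energy with zero-point energy above the reactant at its lowest located minimum at ωB97M-V/def2-TZVP//B3LYP-D3(BJ)/def2-SVP in the gas phase that comes to 19.2 kcal/mol. The thermal step brings a barrier in enthalpy above the reactant at its lowest located minimum at ωB97M-V/def2-TZVP//B3LYP-D3(BJ)/def2-SVP in the gas phase that comes to 19.4 kcal/mol. The free energy of activation is the gap in free energy between the saddle point and the reactant, the quantity that enters the rate of a step. The calculation arrives at a barrier in free energy (harmonic, 1 atm) above the reactant at its lowest located minimum at ωB97M-V/def2-TZVP//B3LYP-D3(BJ)/def2-SVP in the gas phase that comes to 18.8 kcal/mol. What do the low modes do to it? Their treatment yields a barrier in free energy (low modes after Grimme, 1 atm) above the reactant at its lowest located minimum at ωB97M-V/def2-TZVP//B3LYP-D3(BJ)/def2-SVP in the gas phase that comes to 19.0 kcal/mol. And the standard state? The two remaining entries are a barrier in free energy (harmonic, 1 M) above the reactant at its lowest located minimum at ωB97M-V/def2-TZVP//B3LYP-D3(BJ)/def2-SVP in the gas phase that comes to 18.8 kcal/mol and a barrier in free energy (low modes after Grimme, 1 M) above the reactant at its lowest located minimum at ωB97M-V/def2-TZVP//B3LYP-D3(BJ)/def2-SVP in the gas phase that comes to 19.0 kcal/mol.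

Does the answer depend on the functional? With the saddle point and the minima on both sides kept as optimised at B3LYP-D3(BJ)/def2-SVP, the barrier in electronic energy above the reactant at its lowest located minimum in the gas phase comes to 15.4 kcal/mol at B3LYP-D3(BJ)/def2-SVP, 14.8 kcal/mol at B3LYP/6-31G(d), 22.1 kcal/mol at M06-2X/6-31G(d) and 20.8 kcal/mol at ωB97M-V/def2-TZVP. Measured against the level of the geometry, one change reads like this: in electronic energy in the gas phase, the change from B3LYP-D3(BJ)/def2-SVP to B3LYP/6-31G(d)//B3LYP-D3(BJ)/def2-SVP moves the barrier, counted from the reactant at its lowest located minimum, by 0.6 kcal/mol, which counts as about the same. For the other, in electronic energy in the gas phase, the change from B3LYP-D3(BJ)/def2-SVP to M06-2X/6-31G(d)//B3LYP-D3(BJ)/def2-SVP raises the barrier, counted from the reactant at its lowest located minimum, by 6.7 kcal/mol.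

What does a surrounding medium do? Going from the gas phase to a conductor-like polarizable continuum model of acetonitrile at B3LYP-D3(BJ)/def2-SVP, in electronic energy, lowers the barrier, counted from the reactant at its lowest located minimum, by 1.1 kcal/mol, and going from the gas phase to the SMD (solvation model based on density) continuum model of acetonitrile at B3LYP-D3(BJ)/def2-SVP, in electronic energy, moves the barrier, counted from the reactant at its lowest located minimum, by 0.8 kcal/mol, which counts as about the same. Going from the gas phase to a conductor-like polarizable continuum model of toluene at B3LYP-D3(BJ)/def2-SVP, in electronic energy, moves the barrier, counted from the reactant at its lowest located minimum, by 0.6 kcal/mol, which counts as about the same, and going from the gas phase to the SMD (solvation model based on density) continuum model of toluene at B3LYP-D3(BJ)/def2-SVP, in electronic energy, moves the barrier, counted from the reactant at its lowest located minimum, by 0.4 kcal/mol, which counts as about the same.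

Where does the step lead? The path ends with a reaction energy in electronic energy between the minima at the two ends of the path at ωB97M-V/def2-TZVP//B3LYP-D3(BJ)/def2-SVP in the gas phase that comes to -48.9 kcal/mol. The geometry's own functional shows a reaction energy in electronic energy between the minima at the two ends of the path at B3LYP-D3(BJ)/def2-SVP in the gas phase that comes to -54.8 kcal/mol. The tally closes with a reaction energy in electronic energy between the separate, relaxed molecules of the two sides at ωB97M-V/def2-TZVP//B3LYP-D3(BJ)/def2-SVP in the gas phase that comes to -45.5 kcal/mol. The blind forecast of -50.0 kcal/mol for the reaction energy in electronic energy between the separate, relaxed molecules of the two sides at ωB97M-V/def2-TZVP//B3LYP-D3(BJ)/def2-SVP in the gas phase lies 4.5 kcal/mol under the calculated value.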